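The bonds that form and break belong to this step, which takes a ketone and a ruthenium hydride to an alcohol and a ruthenium amide: `O=C1OC(c2ccccc2)=N[C@@H]1C[C:6](c1ccc(Cl)cc1)=[O:3].[RuH:1]<-1<-2<-3<-4<-56(<-[NH2:5]CC[N]6S(=O)(c6ccc(C)cc6)=O)<-[c]6([cH]1[c]2([cH]3[c]4(C)[cH]56)C)C>>O=C1OC(c2ccccc2)=N[C@@H]1C[C@@H:6](c1ccc(Cl)cc1)[OH:3].[Ru:1]<-1<-2<-3<-4<-56(<-[c]7(C)[cH]5[c]1([cH]4[c]3(C)[cH]72)C)[NH:5]CC[N]6S(=O)(=O)c1ccc(cc1)C`

As the drawing has it, C6-H1 and O3-H5 form, and Ru1-H1 and N5-H5 break. The step is the reduction of a carbonyl group by a ruthenium hydride and the amine bound beside it. In the ketone, C6 is the carbonyl carbon and O3 its oxygen; C6 bears a para-chlorophenyl ring on one side and, on the other, a methylene group leading to a five-membered oxazolone ring with a phenyl group. The origin of both geometries and energies is OrbMol v2, which is a neural network potential. At the start Ru1 carries mesitylene and a tosylated ethylenediamine. The mesitylene ring holds Ru1 side-on, and the diamine holds it through N5 and the tosyl-bearing nitrogen, in a five-membered chelate ring. H1 sits on Ru1 as the hydride, and H5 sits on N5 as the proton. In the drawing of the end, C6 is a stereocentre bearing the hydroxyl group.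

At the start and at the end the two molecules form one complex. The drawing leaves several questions open. Do the hydride and the proton travel in a single motion, or does one leave first? How far has each hydrogen gone at the saddle point? What length does the carbon-oxygen bond of the ketone take there? How much energy does the passage cost, and does the end lie below the start?

Bond lengths at the start and the end are left out, as too few were checked. For the hydride, C6-H1 is 1.19 Å in the transition state, while Ru1-H1 measures 2.00 Å in the transition structure. For the proton, O3-H5 is 1.40 Å at the transition state, and at the saddle point N5-H5 stands at 1.14 Å. The hydride still bridges metal and carbon at the saddle point, nearer to carbon, while the proton is on the move. At the saddle point the angle Ru1-H1-C6 comes to 153°, and at the saddle point the angle N5-H5-O3 comes to 167°. At the saddle point O3-C6 measures 1.34 Å, and Ru1-N5 comes to 2.09 Å at the saddle point. A stop on the way, at an ion pair in which only the hydride has moved, is not ruled out by this method, and it would mean a second saddle point.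

OrbMol v2 approximates ωB97M-V/def2-TZVPD; a small network trained at that level on like steps corrected its electronic energies. The electronic energies contain no zero-point energy, while a hydrogen moves in this step. Gas-phase electronic energy is meant, counted from the starting form. The passage through the transition state demands an activation barrier of 19.8 kcal/mol. The start is one located arrangement of the partners, in one conformer, which need not be the lowest. End minus start is 0.8 kcal/mol, too little to call one the lower.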